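Let us start with what is on the board. The reactant is `[H]/N=C/[C:8](=[N:5]/[N:4]=[N:6]\[H])[OH:3]`. C8 carries three things: the hydroxyl oxygen O3 with its hydrogen H3, the imine carbon of the side chain, and a double bond to N5. From N5 a chain of nitrogens runs on through N4 to N6, and N6 already bears one hydrogen. The product is `[H]/N=C/[C:8](/[N:5]=[N:4]\[NH2:6])=[O:3]`, where the former H3 sits on N6 and O3 is a carbonyl oxygen.

Now we read off the bond changes. O3-H3 breaks and N6-H3 forms. The rest of the chain rearranges around that transfer. C8-O3 rises to a double bond, and C8-N5 drops to a single bond. N5-N4 rises to a double bond, and N4-N6 drops to a single bond. The imine side chain on C8 is drawn the same on both sides. At the saddle point the reacting atoms H3, O3, C8, N5, N4 and N6 form a ring of six atoms.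

The saddle point and the minima on both sides of it were optimised at B3LYP-D3(BJ)/def2-SVP, and every other level is a single point on those structures. Two questions stand open. How high is the barrier for handing H3 across? And how far does that number differ from one level to another?

Before any number we fix the convention: energies are given in electronic energy at B3LYP-D3(BJ)/def2-SVP in the gas phase, unless something else is named, and a barrier is counted from the minimum at the reactant end of the path. For the geometry's own level we write down a barrier in electronic energy above the minimum at the reactant end of the path at B3LYP-D3(BJ)/def2-SVP in the gas phase that comes to 43.9 kcal/mol. Across the step, the same level yields a reaction energy in electronic energy between the minima at the two ends of the path at B3LYP-D3(BJ)/def2-SVP in the gas phase that comes to -3.1 kcal/mol.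

We take next the level whose name stands closest to that one. Here the calculation finds a barrier in electronic energy above the minimum at the reactant end of the path at B3LYP/def2-SVP//B3LYP-D3(BJ)/def2-SVP in the gas phase that comes to 44.7 kcal/mol. For the comparison, set against B3LYP-D3(BJ)/def2-SVP, B3LYP/def2-SVP//B3LYP-D3(BJ)/def2-SVP moves the barrier, counted from the minimum at the reactant end of the path, by 0.7 kcal/mol, which counts as about the same, both in electronic energy in the gas phase. Between the two minima we note a reaction energy in electronic energy between the minima at the two ends of the path at B3LYP/def2-SVP//B3LYP-D3(BJ)/def2-SVP in the gas phase that comes to -2.8 kcal/mol.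

Then come the two levels that are left. One of them returns a barrier in electronic energy above the minimum at the reactant end of the path at M06-2X/def2-TZVP//B3LYP-D3(BJ)/def2-SVP in the gas phase that comes to 48.1 kcal/mol. Set against B3LYP-D3(BJ)/def2-SVP, M06-2X/def2-TZVP//B3LYP-D3(BJ)/def2-SVP raises the barrier, counted from the minimum at the reactant end of the path, by 4.1 kcal/mol, both in electronic energy in the gas phase. Its companion number is a reaction energy in electronic energy between the minima at the two ends of the path at M06-2X/def2-TZVP//B3LYP-D3(BJ)/def2-SVP in the gas phase that comes to 0.7 kcal/mol.

What does the remaining level say? For the hop of H3 it has a barrier in electronic energy above the minimum at the reactant end of the path at ωB97M-V/def2-TZVP//B3LYP-D3(BJ)/def2-SVP in the gas phase that comes to 46.9 kcal/mol. The two ends of the path are separated by a reaction energy in electronic energy between the minima at the two ends of the path at ωB97M-V/def2-TZVP//B3LYP-D3(BJ)/def2-SVP in the gas phase that comes to -0.3 kcal/mol. Set against B3LYP-D3(BJ)/def2-SVP, ωB97M-V/def2-TZVP//B3LYP-D3(BJ)/def2-SVP raises the barrier, counted from the minimum at the reactant end of the path, by 2.9 kcal/mol, both in electronic energy in the gas phase.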